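What is the barrier of this step, and how much should I allow for on a next step of its class?

Let us begin with the groups on and next to the reacting atoms, as drawn in `C/[CH:3]=[N+:9](/C)[O-:8].C[C:1]([N+](=O)[O-])=[CH2:6]>>C[C@@H:3]1[N:9](C)[O:8][CH2:6][C@@:1]1(C)[N+](=O)[O-]`. The step drawn here, read from left to right, is a 1,3-dipolar cycloaddition of a nitrone to an alkene.

In the nitrone, C3 carries one hydrogen and a methyl group, and it is double-bonded to N9. N9 carries its own methyl group and the positive formal charge, and it is joined to O8, which holds the negative formal charge. In the alkene, the double bond runs between C1 and C6. C1 carries a methyl group and a nitro group, attached through the nitrogen of that group. C6 is a methylene end with two hydrogens and no other group.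

Now the bonds. Two bonds form: C3-C1 joins the carbon of the nitrone to the substituted carbon of the alkene, and O8-C6 joins the oxygen of the nitrone to the methylene end. C3-N9 drops to a single bond, and C1-C6 drops to a single bond. The formal charges on N9 and O8 are gone in the product. At the saddle point the reacting atoms form a ring of five atoms, and the shape is endo.

The product has a new five-membered ring made of C3, N9, O8, C6 and C1. In it, C3 bears a hydrogen and a methyl group, and C1 bears its methyl and nitro groups; both carbons are stereocentres.

Geometries from B3LYP-D3(BJ)/def2-SVP; on them electronic energies in the gas phase, barriers from the separated molecules. The barrier of this step: 3.8 kcal/mol at B3LYP-D3(BJ)/def2-SVP; 9.3 kcal/mol at ωB97M-V/def2-TZVP; the move, +5.5 kcal/mol. The 299 steps of its class computed alike show +5.3 kcal/mol in the median for that change, eight of ten between +4.1 kcal/mol and +6.8 kcal/mol: this step lies inside that span. For a next step of this class computed alike: add the class's median to the barrier at B3LYP-D3(BJ)/def2-SVP and allow for 1.5 kcal/mol: so near the sum came to the barrier at ωB97M-V/def2-TZVP in eight of ten or more of these steps. Tried on this step: 9.1 kcal/mol expected, 9.3 kcal/mol found at ωB97M-V/def2-TZVP: off by 0.2 kcal/mol, inside the allowance.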